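`C/[N:5]=[CH:4]/[CH:8]=[C:9](/C)[CH3:6]`

The reactant end of the path holds the molecule `C/N=C/C=C(C)C`. Its chain runs from C6 through C9, C8 and C4 to N5. N5 carries a methyl group and a double bond to C4. C4 and C8 each carry one hydrogen and are joined by a single bond, and C8 has a double bond to C9. C9 carries two methyl groups; the carbon of one of them is C6, with H6 among its three hydrogens. N5 has no hydrogen at this end.

The step as drawn, with the reacting atoms labelled, is `C/[N:5]=[CH:4]/[CH:8]=[C:9](/C)[CH3:6]>>C[NH:5]/[CH:4]=[CH:8]\[C:9](C)=[CH2:6]`. As drawn, from left to right, this step is a [1,5] sigmatropic shift of hydrogen from a methyl group, cis to the imine carbon and facing the lone pair of nitrogen, to the nitrogen of a 1-azadiene, giving a dienamine.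

Reading across the arrow, H6 leaves one end of the chain for the other. H6-N5 forms and H6-C6 breaks. C6-C9 rises to a double bond, and C8-C4 rises to a double bond. C9-C8 drops to a single bond, and C4-N5 drops to a single bond. In the dienamine `[CH2:6]=[C:9](C)/[CH:8]=[CH:4]\[NH:5]C`, N5 carries the former H6, its methyl group and a single bond to C4. C4 and C8 share a double bond, C8 joins C9 by a single bond, and C9 keeps one methyl group and has a double bond to C6, which is left with two hydrogens.

Energies and bond orders along the path need their terms. The level is B3LYP-D3(BJ)/def2-SVP in the gas phase and the energies are given in electronic energy, unless something else is named; a barrier is counted from the minimum at the reactant end of the path. By bond order is meant the Wiberg bond order in the IAO basis, by charge the IAO charge.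

Where on the path does the transition state lie? The transition state lies at 45% of the stretch of the path in which the bonds change.

At that point, what do H6-C6 and H6-N5 measure, and what bond orders do they carry? Once 45% of the stretch of the path in which the bonds change lies behind, the electronic energy at B3LYP-D3(BJ)/def2-SVP in the gas phase has come to 25.7 kcal/mol above the minimum at the reactant end of the path; H6-N5 measures 1.31 Å (bond order 0.46), H6-C6 measures 1.41 Å (0.43).

How high is the barrier for moving H6 from C6 to N5? The climb comes out as a barrier above the minimum at the reactant end of the path, in electronic energy at B3LYP-D3(BJ)/def2-SVP in the gas phase that comes to 25.7 kcal/mol. Beside it stands a barrier above the minimum at the reactant end of the path, in electronic energy at ωB97M-V/def2-TZVP//B3LYP-D3(BJ)/def2-SVP in the gas phase that comes to 29.5 kcal/mol.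

How far on their way do H6-C6 and H6-N5 stand at the transition state? Early or late is judged here by the bond orders: on average the two forming and breaking bonds have come 53% of their way at the transition state (early under 40%, late over 60%), which makes it central; the place on the way, in per cent of the stretch, is a second measure. The path has a single stage.

Past the saddle point, attention stays on N5 and C6. What do H6-N5 and H6-C6 show further along the path? Once 76% of the stretch of the path in which the bonds change lies behind, the electronic energy at B3LYP-D3(BJ)/def2-SVP in the gas phase has come to 14.8 kcal/mol above the minimum at the reactant end of the path; H6-N5 measures 1.03 Å (bond order 0.79), H6-C6 measures 1.80 Å (0.09).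

From the point at 76% of that stretch the energy has 11.5 kcal/mol yet to fall to the minimum at the product end of the path. The calculation gives a reaction energy of 3.3 kcal/mol between the minima at the two ends of the path, in electronic energy at B3LYP-D3(BJ)/def2-SVP in the gas phase.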